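On seeing `C[C:3]1=[N+:8]([O-:5])CCC1.c1cc([C:6]#[CH:7])co1>>C[C@@:3]12CCC[N:8]1[O:5][C:6](c1ccoc1)=[CH:7]2` the forecaster thought of C3 as the electrophilic end of a dipole.

What do the structures show? As drawn, from left to right, this step is a 1,3-dipolar cycloaddition of a nitrone to an alkyne. Partner A is `C[C:3]1=[N+:8]([O-:5])CCC1`, which bears C3, O5 and N8, and partner B is `[CH:7]#[C:6]c1ccoc1`, which bears C6 and C7. In the drawing C3 carries a methyl group and sits in a five-membered ring with N8, and N8 also bears O5. In partner B, C6 carries the furan ring and C7 is the terminal carbon of the triple bond. Two bonds form, C3-C7 and O5-C6, and they close a new five-membered ring of C3, N8, O5, C6 and C7. In the product C3 is bonded to the methyl group, to N8, to a ring carbon and to C7, so it is a quaternary centre.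

How far apart should the atoms of the new bonds stand at the transition state? The forecaster reasoned that the furan ring would help C6 carry positive charge. It reasoned that C7 would then be the more nucleophilic end of the alkyne. The forecaster expected the main flow of electrons to run from C7 into C3. It concluded that C3-C7 would be more advanced than O5-C6 at the transition state. The carbon-carbon distance should then be somewhat shorter than the carbon-oxygen distance.

How high should the barrier be? The forecaster reasoned that the quaternary centre forming at C3 would add to the cost of the step. It concluded that the barrier should sit in the middle of the usual range, away from the low end.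

Where on the path should the transition state lie? The forecaster pictured both forming bonds still long at that point. It expected the alkyne to be bent only modestly. It concluded that the transition state would lie midway along the path.

Now to the height of the climb. The energies need a convention: what follows is electronic energy at ωB97M-V/def2-TZVP on geometries from B3LYP-D3(BJ)/def2-SVP in the gas phase, with each barrier counted from the complex of the two partners, wherever nothing else is named. With the saddle point and the minima on both sides kept as optimised at B3LYP-D3(BJ)/def2-SVP, the barrier in electronic energy above the complex of the two partners in the gas phase comes to 18.1 kcal/mol at B3LYP-D3(BJ)/def2-SVP, 19.5 kcal/mol at B3LYP/6-31G(d), 22.1 kcal/mol at M06-2X/def2-TZVP, 20.5 kcal/mol at ωB97X-D/def2-SVP and 20.8 kcal/mol at ωB97M-V/def2-TZVP. The blind forecast of 15.0 kcal/mol for the barrier in electronic energy above the complex of the two partners at ωB97M-V/def2-TZVP//B3LYP-D3(BJ)/def2-SVP in the gas phase lies 5.8 kcal/mol under the calculated value.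

What lies at the far side of the climb? The closed ring stands at the other end of the path, with a -40.4 kcal/mol reaction energy between the minima at the two ends of the path, in electronic energy at ωB97M-V/def2-TZVP//B3LYP-D3(BJ)/def2-SVP in the gas phase.

Where does the energy of the climb go? The account opens with 16.0 kcal/mol of electronic energy to distort partner A into its transition-state shape at B3LYP-D3(BJ)/def2-SVP in the gas phase. Next comes 11.7 kcal/mol of electronic energy to distort partner B into its transition-state shape at B3LYP-D3(BJ)/def2-SVP in the gas phase. Against these stands an electronic interaction energy of -20.1 kcal/mol between the two distorted partners at the transition state at B3LYP-D3(BJ)/def2-SVP in the gas phase.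

Which way does charge travel between the two partners? The frontier orbitals are the place to look. The calculation places the HOMO of partner A at -5.5 eV at B3LYP-D3(BJ)/def2-SVP and the LUMO of partner A at -0.2 eV at B3LYP-D3(BJ)/def2-SVP. For the other molecule it has the HOMO of partner B at -6.4 eV at B3LYP-D3(BJ)/def2-SVP and the LUMO of partner B at -0.5 eV at B3LYP-D3(BJ)/def2-SVP. The gap from the HOMO of partner B to the LUMO of partner A at B3LYP-D3(BJ)/def2-SVP, 6.2 eV, is larger than the gap from the HOMO of partner A to the LUMO of partner B at B3LYP-D3(BJ)/def2-SVP, 5.0 eV. Charge and bond order need a definition here: by bond order is meant the Wiberg bond order in the IAO basis, by charge the IAO charge, at B3LYP-D3(BJ)/def2-SVP. Partner A has given up 0.06 e of charge at the transition state, and partner B has taken up 0.06 e of charge at the transition state. The forecast that the main flow of electrons would run from the alkyne into the nitrone does not hold at this level.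

The saddle point itself comes next. What separates the atoms of each new bond there? The optimised structure has C3-C7 at 2.13 Å at the transition state. The forecast of 2.22 Å for C3-C7 is 0.09 Å longer than the calculated value and counts as a hit. The second new bond stands at O5-C6 at 2.17 Å. The forecast of 2.38 Å for O5-C6 is 0.21 Å longer than the calculated value. The product carries C3-C7 at 1.51 Å at the product end of the path and O5-C6 at 1.36 Å.

How far has the bonding gone at the saddle point? The calculation assigns a C3-C7 bond order of 0.36 at the transition state and an O5-C6 bond order of 0.29. Beside them stand a C3-N8 bond order of 1.31, a C7-C6 bond order of 2.40 and an N8-O5 bond order of 1.23. C3-C7 stands at 37% of its change in bond order, and O5-C6 stands at 28% of its change in bond order. On average the two forming bonds stand at 32% of their change in bond order. Along the path the bonds change in one stage. The structure has a synchronicity of 0.87 at the transition state. The blind forecast that the transition state would be central does not hold: the transition state is early.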